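The methoxy member: `CO[C:6](C)=[C:9]=O.CCC[CH:2]=[O:1]>>CCC[C@H:2]1[C@:6](C)(OC)[C:9](=O)[O:1]1`. The chloro member: `C[C:6](Cl)=[C:9]=O.CCC[CH:2]=[O:1]>>CCC[C@@H:2]1[C@@:6](C)(Cl)[C:9](=O)[O:1]1`. Each of the two reactions drawn here, read from left to right, is a [2+2] cycloaddition of a ketene with a carbonyl compound to a beta-lactone.

What stays the same in both reactions is the aldehyde partner, butanal, `CCC[CH:2]=[O:1]`, with its carbonyl carbon C2 and its carbonyl oxygen O1, and a propyl chain on C2. The ketene frame is shared as well: C6 is double-bonded to C9, C9 is double-bonded to its own oxygen, and C6 carries a methyl group. The bond changes are also the same in both. C6-C2 forms, joining the ketene carbon to the aldehyde carbon. C9-O1 forms, joining the central ketene carbon to the aldehyde oxygen. C6-C9 drops to a single bond, and C2-O1 drops to a single bond.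

The one group that is changed stands on C6. The methoxy member has a methoxy group there, attached through its oxygen, and the chloro member has a chlorine atom. C6 gains a bond in the reaction, so the changed group sits directly on a reacting atom.

Each product has a four-membered ring of C2, C6, C9 and O1. In each product C2 holds the propyl chain, C9 holds a carbonyl oxygen outside the ring, and C6 holds the methyl group beside the changed group.

A gap is called only where it is larger than 1.0 kcal/mol; the kind of energy and the medium stay the same throughout: electronic energy, in the gas phase; both levels are asked on one set of geometries, optimised at B3LYP-D3(BJ)/def2-SVP; the zero of both barriers is the separated molecules. At B3LYP/def2-SVP the calculation gives 18.1 kcal/mol for the methoxy member and 22.5 kcal/mol for the chloro member: the two lie 4.4 kcal/mol apart, and the methoxy member has the lower barrier. At B3LYP-D3(BJ)/def2-SVP one finds a barrier of 10.9 kcal/mol for the methoxy member and of 16.6 kcal/mol for the chloro member: the two lie 5.7 kcal/mol apart, and the methoxy member has the lower barrier. With the change of level the methoxy member's barrier moves by -7.2 kcal/mol and the chloro member's by -5.9 kcal/mol; the gap between the two, counted as the chloro member's barrier less the methoxy member's, changes from +4.4 kcal/mol to +5.7 kcal/mol, by 1.3 kcal/mol. Across 461 counted pairs of 357 reactions in this class, the same change of level moves a barrier by 5.6 kcal/mol in the median and a pair's gap by 0.7 kcal/mol, sizes without sign; eight of ten gaps move by 1.4 kcal/mol or less; 356 of the pairs have a gap that is called at B3LYP/def2-SVP: at B3LYP-D3(BJ)/def2-SVP the order is kept in 318 of these, turned round in 1 and too close to call in 37; this pair is one of those counted. As for a further pair of this class, carry the gap over from B3LYP/def2-SVP to B3LYP-D3(BJ)/def2-SVP unchanged and allow 1.4 kcal/mol, which covers eight cases of ten; a single barrier is another matter: its median move, 5.6 kcal/mol, is at least twice the gap's, 0.7 kcal/mol; what is counted is how the change of level carries through a pair, not the error of either level. This pair's own move of the gap, 1.3 kcal/mol, lies within the 1.4 kcal/mol of eight in ten; the pair's order holds: the methoxy member has the lower barrier at B3LYP/def2-SVP and at B3LYP-D3(BJ)/def2-SVP.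

How often such an estimate holds was counted on some computed cases of the class; for further cases it may hold less often.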